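`C/[N:9]=[C:7](\C)[O:8][c:1]1ccccc1>>C[N:9]([C:7](C)=[O:8])[c:1]1ccccc1`

`C/[N:9]=[C:7](\C)[O:8][c:1]1ccc(-c2ncco2)cc1>>C[N:9]([C:7](C)=[O:8])[c:1]1ccc(-c2ncco2)cc1`

Read from left to right, both reactions drawn here are of one class: each is a Chapman rearrangement.

One group separates the two drawings: the ring carbon opposite C1 holds a hydrogen in the hydrogen member and an oxazol-2-yl group in the oxazol-2-yl member. Everything else is shared. Each reactant is an aryl imidate. Its central carbon, C7, carries a methyl group, a double bond to N9 and a single bond to O8. N9 bears a second methyl group, and O8 links C7 to C1 of a benzene ring. In the hydrogen member that ring is a plain phenyl ring. In the oxazol-2-yl member it carries a five-membered ring with one oxygen and one nitrogen, joined through the carbon that lies between those two atoms. In both reactions the aryl ring passes from oxygen to nitrogen: C1-O8 breaks and C1-N9 forms. In the same step O8-C7 rises to a double bond and C7-N9 drops to a single bond. The changed group stands on no atom that gains or loses a bond, and on no atom next to one. Each product is a tertiary amide: C7 holds its methyl group and the carbonyl oxygen O8, and N9 holds C7, its methyl group and C1 of the aryl ring. In the oxazol-2-yl member's product, the oxazol-2-yl group stays on the carbon opposite C1.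

Which barrier is the lower is said only for gaps over 1.0 kcal/mol; one set of geometries, from B3LYP-D3(BJ)/def2-SVP, serves both levels; the barriers are told in electronic energy, in the gas phase; both members' barriers are counted from the reactant at its lowest located minimum. The hydrogen member comes to a barrier of 40.8 kcal/mol at B3LYP-D3(BJ)/def2-SVP, the oxazol-2-yl member to one of 38.7 kcal/mol: the two lie 2.1 kcal/mol apart, and the oxazol-2-yl member has the lower barrier. The hydrogen member's barrier stands at 41.1 kcal/mol and the oxazol-2-yl member's at 38.6 kcal/mol at ωB97M-V/def2-TZVP; the gap is 2.5 kcal/mol, and the lower barrier is the oxazol-2-yl member's. With the change of level the hydrogen member's barrier moves by +0.3 kcal/mol and the oxazol-2-yl member's by -0.1 kcal/mol; the gap between the two, counted as the oxazol-2-yl member's barrier less the hydrogen member's, changes from -2.1 kcal/mol to -2.5 kcal/mol, by 0.4 kcal/mol. Over 178 counted pairs, made of 132 reactions of this class, the sizes of the moves have these medians: 0.5 kcal/mol for a barrier, 0.5 kcal/mol for a gap; for eight of ten gaps the move is 1.0 kcal/mol or less; of the 99 pairs whose gap is called at B3LYP-D3(BJ)/def2-SVP, the order is kept at ωB97M-V/def2-TZVP by 79, turned round by none and too close to call for 20; this pair is one of those counted. With a further pair of the class in view, the gap at ωB97M-V/def2-TZVP is usually found within 1.0 kcal/mol of the gap at B3LYP-D3(BJ)/def2-SVP; a single barrier moves no further here than a gap: 0.5 kcal/mol in the median against 0.5 kcal/mol; how true either level is lies outside these numbers. Here the gap moves by 0.4 kcal/mol and so lies within the 1.0 kcal/mol that eight of ten keep; and the order stands: the lower barrier is the oxazol-2-yl member's at B3LYP-D3(BJ)/def2-SVP and at ωB97M-V/def2-TZVP.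

How often such an estimate holds was counted on some computed cases of the class; for further cases it may hold less often.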